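The ring `O=c1o[cH:4][cH:9][c:5](-c2ccccc2)[cH:7]1` is a six-membered lactone. In it, C4 carries the ring oxygen, C7 stands next to the carbonyl carbon, and the phenyl group sits on C5, between C7 and C9. Its partner is an alkyne: `[CH:1]#[CH:3]` in the hydrogen member and `CO[C:1]#[CH:3]` in the methoxy member. The hydrogen member as drawn runs `O=c1o[cH:4][cH:9][c:5](-c2ccccc2)[cH:7]1.[CH:1]#[CH:3]>>O=C1O[C@@H:4]2[CH:9]=[C:5](c3ccccc3)[C@H:7]1[CH:1]=[CH:3]2`. Two bonds form, C7-C1 and C4-C3, and C5-C9 rises to a double bond, while C1-C3 drops from a triple to a double bond and C4-C9 and C5-C7 drop to single bonds.

What differs between the two members? One group: C1 bears a hydrogen in the one and a methoxy group in the other. C1 is one end of the new bond C7-C1, and the methoxy group stands directly on a reacting atom.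

What might that group do? The forecaster reasoned that the lactone ring would be an electron-poor diene and that the plain alkyne would be an unactivated partner. The forecaster expected the oxygen lone pair to push density onto C3 and to raise the filled frontier orbital of the alkyne. That should close the distance to the empty orbital of the ring. The forecaster judged the costs of the methoxy group to be minor. The forecaster concluded that the methoxy member would have the lower barrier and guessed the size of the difference.

Unless something else is named, an energy here is an electronic energy at ωB97M-V/def2-TZVP on geometries from B3LYP-D3(BJ)/def2-SVP in the gas phase, and a barrier is counted from the separated molecules. On the direction, the blind forecast that the methoxy member would have the lower barrier holds: the barrier in electronic energy above the separated molecules at ωB97M-V/def2-TZVP//B3LYP-D3(BJ)/def2-SVP in the gas phase for the hydrogen member, 23.1 kcal/mol, is higher than that for the methoxy member, 21.6 kcal/mol. The blind forecast of 4.0 kcal/mol for the gap by which the methoxy member would lie below the other, both barriers taken in electronic energy above the separated molecules at ωB97M-V/def2-TZVP//B3LYP-D3(BJ)/def2-SVP in the gas phase, came out 2.5 kcal/mol too large.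

What does the one change do to the barrier? For the step from hydrogen to methoxy on C1, the barrier in electronic energy above the separated molecules at ωB97M-V/def2-TZVP//B3LYP-D3(BJ)/def2-SVP in the gas phase of the methoxy member lies 1.5 kcal/mol below that of the hydrogen member.

What do the new bonds look like at the saddle point? The new bond on the changed carbon is C7-C1. The other new bond, C4-C3, joins the second alkyne carbon to the ring carbon that carries the ring oxygen. In the optimised structures, C7-C1 at the transition state of the hydrogen member, 2.23 Å, and C4-C3, 2.22 Å, are about the same. For the other member, C7-C1 at the transition state of the methoxy member, 2.22 Å, is shorter than C4-C3, 2.28 Å. Across the pair, C4-C3 at the transition state of the methoxy member, 2.28 Å, is longer than that bond at the transition state of the hydrogen member, 2.22 Å.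

How far have these bonds come? The bond orders are of Wiberg's kind, in the IAO basis, at B3LYP-D3(BJ)/def2-SVP. The two members are about the same in the C7-C1 distance, the mean share of their change in bond order that the two forming bonds have made and the synchronicity, all at the transition state. Within each member, C4-C3 and C7-C1 are about equally far along at the transition state of the hydrogen member, and C7-C1 and C4-C3 are about equally far along at the transition state of the methoxy member. As for the place of the saddle point on the path, the transition state is early in both members.

Where does the step end? The reaction energy in electronic energy between the separate, relaxed molecules of the two sides at ωB97M-V/def2-TZVP//B3LYP-D3(BJ)/def2-SVP in the gas phase for the methoxy member, -50.6 kcal/mol, is lower than that for the hydrogen member, -40.1 kcal/mol.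

One pair of barriers remains, taken on the geometry's own footing. The barrier in electronic energy above the separated molecules at B3LYP-D3(BJ)/def2-SVP in the gas phase for the methoxy member, 17.4 kcal/mol, is lower than that for the hydrogen member, 18.9 kcal/mol.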